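How close can somebody get to this step's barrier and transition state from the drawn structures alone?

Let us begin with what the forecaster had in hand. It could see the structures, the list of bonds that change, the level and the medium, and it could see no number of the calculation. The reaction as drawn is `[H]/[O+]=[C-:7]\[OH:8].O[C:9](=[O:2])[CH2:10][CH3:1]>>O[C:7](=[O:8])[CH2:10][C:9](O)([OH:2])[CH3:1]`. Partner A is `[H]/[O+]=[C-:7]\[OH:8]`, which bears H8, C7 and O8, and partner B is `[CH3:1][CH2:10][C:9](=[O:2])O`, which bears C1, O2, C9 and C10.

Read the drawing atom by atom. In partner A, C7 carries two oxygens and has no other neighbour: O8 with its hydrogen H8, and a second hydroxyl oxygen. In partner B, C10 stands between the methyl carbon C1 and the carboxyl carbon C9, and C9 carries the doubly bonded O2 and a hydroxyl group. On the product side, C10 stands between C7 and C9, the methyl carbon C1 sits on C9, and O2 bears the former H8. Three bonds form: C10-C7, C9-C1 and O2-H8. Two bonds break: C10-C1 and O8-H8. C7-O8 rises to a double bond, and C9-O2 drops to a single bond, as does the bond drawn double between C7 and its second oxygen.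

From this the forecaster reasoned that C7 would attack C10 while C1 migrated to C9 and H8 crossed from O8 to O2. The forecaster thought that C10-C1 was a strong unactivated bond. It argued that methyl was a poor migrating group. The forecaster reasoned that C9 would lose its double bond to O2. The forecaster thought that the two oxygen lone pairs would stabilise C7. The forecaster concluded that this many bonds changing in one step would put the barrier beyond any realistic thermal process. At the transition state the methyl should sit roughly midway between C10 and C9, and C10-C1 should be stretched accordingly. H8 should stand about midway between O8 and O2. The forecaster pictured bond breaking and bond forming both well advanced there. It concluded that the transition state would be central.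

Now to the calculation, and to geometry. The saddle point carries a single imaginary frequency of 811i cm-1, and there the reacting atoms form a ring of seven atoms. Along the path the bonds change in one stage.

Take the carbon-carbon bond that breaks. The calculation sets a C10-C1 distance of 1.52 Å at the reactant end of the path beside a C10-C1 distance of 2.15 Å at the transition state. The forecast of 2.10 Å for C10-C1 was 0.05 Å too short, which counts as a hit.

The proton comes next, with its own pair of values: an O8-H8 distance of 1.00 Å at the reactant end of the path and an O8-H8 distance of 1.10 Å at the transition state. The forecast of 1.20 Å for O8-H8 was 0.10 Å too long, which counts as a hit.

Three forming bonds remain, and the optimised structure shows a C10-C7 distance of 2.22 Å, a C9-C1 distance of 2.02 Å and an O2-H8 distance of 1.37 Å.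

Next comes the energy. What follows is electronic energy at ωB97M-V/def2-TZVP on geometries from B3LYP-D3(BJ)/def2-SVP in the gas phase wherever nothing else is named, with each barrier counted from the complex of the two partners. It helps to split the climb into what each partner pays and what the two get back from each other. The 11.3 kcal/mol of electronic energy to distort partner A, the 81.1 kcal/mol of electronic energy to distort partner B and the electronic interaction energy of -36.8 kcal/mol between them add up to the barrier of 55.6 kcal/mol in electronic energy above the separated molecules at B3LYP-D3(BJ)/def2-SVP in the gas phase. Partner B holds C10-C1, the carbon-carbon bond that breaks. The electronic distortion energy of partner B at B3LYP-D3(BJ)/def2-SVP in the gas phase, 81.1 kcal/mol, is larger than that of partner A, 11.3 kcal/mol.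

One barrier remains. The step as a whole costs a 72.9 kcal/mol barrier in electronic energy above the complex of the two partners at ωB97M-V/def2-TZVP//B3LYP-D3(BJ)/def2-SVP in the gas phase. The blind forecast of 75.0 kcal/mol for the barrier in electronic energy above the complex of the two partners at ωB97M-V/def2-TZVP//B3LYP-D3(BJ)/def2-SVP in the gas phase was 2.1 kcal/mol too high. For the full path the calculation gives a -37.7 kcal/mol reaction energy in electronic energy between the minima at the two ends of the path at ωB97M-V/def2-TZVP//B3LYP-D3(BJ)/def2-SVP in the gas phase.

That leaves the look of the transition state: how far has each bond come? The charges are IAO charges and the bond orders are of Wiberg's kind, in the IAO basis, at B3LYP-D3(BJ)/def2-SVP. Begin with the two bonds that break. The bond order of C10-C1 at the transition state, 0.36, is smaller than that of O8-H8, 0.54. C10-C1 stands at 65% of its change in bond order at the transition state, and O8-H8 stands at 26% of its change in bond order.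

Then the three that form. The bond order of C10-C7 at the transition state, 0.36, and that of C9-C1, 0.38, are about the same, and the bond order of O2-H8 at the transition state, 0.30, is smaller than that of C9-C1, 0.38. C10-C7 stands at 35% of its change in bond order at the transition state, C9-C1 stands at 38% of its change in bond order and O2-H8 stands at 25% of its change in bond order.

The two bonds between carbon and oxygen belong here as well, and the structure has C7-O8 with a bond order of 1.46 and C9-O2 with a bond order of 1.34. For the bonds as a group, the calculation assigns a synchronicity of 0.82 at the transition state. On average the several forming and breaking bonds stand at 38% of their change in bond order at the transition state. The blind forecast that the transition state would be central does not hold: the transition state is early.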